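The bonds to be made and broken can be read from `Fc1ccc([N:9]=[N+:7]=[N-:8])cc1.CO[C:2]#[C:3]C>>CO[c:2]1[n:9](-c2ccc(F)cc2)[n:7][n:8][c:3]1C`: N9-C2 and N8-C3 form, and none is drawn as breaking. As drawn, from left to right, this step is a 1,3-dipolar cycloaddition of an azide to an alkyne. The azide is `[N-:8]=[N+:7]=[N:9]c1ccc(F)cc1`, a chain of three nitrogens attached to a benzene ring through N9, and that ring carries a fluorine atom para to N9. In the chain, N9 is joined to N7 by a double bond and N7 to N8 by another; N7, the middle nitrogen, bears a formal positive charge and N8, the outer nitrogen, a formal negative charge. The alkyne is `C[C:3]#[C:2]OC`, with a triple bond between C2 and C3. C2 carries a methoxy group through its oxygen and C3 carries a methyl group, which makes the two alkyne carbons different from one another. The azide offers N9 and N8 as its two ends, and the alkyne offers C2 and C3; the drawing pairs the aryl-bearing nitrogen with the methoxy carbon and the outer nitrogen with the methyl carbon. The product, `CO[c:2]1[c:3](C)[n:8][n:7][n:9]1-c1ccc(F)cc1`, is new in its five-membered ring of three nitrogens and two carbons, in which N9 keeps its aryl group as a ring atom, C2 holds the methoxy group and C3 the methyl group. On geometries from B3LYP-D3(BJ)/def2-SVP throughout: electronic energies in the gas phase, with barriers from the complex of the two partners. The barrier of this step: 27.8 kcal/mol at M06-2X/def2-TZVP; 25.1 kcal/mol at ωB97M-V/def2-TZVP; the move, -2.7 kcal/mol. Its class, 34 steps computed alike, has a median of -2.3 kcal/mol for that change, with eight of ten from -2.7 kcal/mol to -1.9 kcal/mol: this step lies at the lower edge of that span. For a next step of this class computed alike, add the class's median to its barrier at M06-2X/def2-TZVP and allow 0.4 kcal/mol either way for the barrier at ωB97M-V/def2-TZVP: of the steps counted, eight of ten or more bear that out. If nothing is added, this step's barrier at M06-2X/def2-TZVP is 2.7 kcal/mol off the one at ωB97M-V/def2-TZVP; once the median is added the distance is 0.4 kcal/mol (the sum: 25.5 kcal/mol): within the allowance. The 34 steps counted include this step.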